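What exactly has to be known before anyone quotes a barrier here? Start with the drawing: `C/C(Br)=[C:6]1/[CH2:8][C:1](=O)[O:4]1>>CC(Br)=[C:6]=[O:4].O=[C:1]=[CH2:8]`. The reactant `C/C(Br)=[C:6]1/[CH2:8][C:1](=O)[O:4]1` is drawn with a four-membered ring. In that ring, O4 links C1 to C6, and the methylene C8 joins C1 and C6 on the other side. C1 carries the carbonyl oxygen, while C6 carries an exocyclic double bond to a carbon bearing a methyl group and a bromine atom. As drawn, from left to right, this step is a [2+2] cycloreversion of a 4-alkylidene beta-lactone to two ketenes. Two bonds break, C8-C6 and C1-O4, and C8-C1 and O4-C6 each rise to a double bond. C6 and O4 end up in `CC(Br)=C=O`, which keeps the methyl group and the bromine atom, and C1 and C8 end up in `C=C=O`.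

Nothing in this drawing gives a height. How high is the saddle point between these two ends? Counted from where, in which kind of energy, by which method, in which surroundings? Does the height stay put when those choices change? A sceptic fixes the convention before accepting any value: the level is ωB97M-V/def2-TZVP//B3LYP-D3(BJ)/def2-SVP in the gas phase and the energies are given in electronic energy, unless something else is named; a barrier is counted from the reactant at its lowest located minimum. The calculation assigns the saddle point a barrier of 49.2 kcal/mol in electronic energy above the reactant at its lowest located minimum at ωB97M-V/def2-TZVP//B3LYP-D3(BJ)/def2-SVP in the gas phase.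

Is that the barrier, or one barrier among several? The test is to hold the structures fixed and change the method of the energy. With the saddle point and the minima on both sides kept as optimised at B3LYP-D3(BJ)/def2-SVP, the barrier in electronic energy above the reactant at its lowest located minimum in the gas phase comes to 47.2 kcal/mol at B3LYP-D3(BJ)/def2-SVP, 47.8 kcal/mol at B3LYP-D3(BJ)/6-31G(d), 43.1 kcal/mol at B3LYP-D3(BJ)/def2-TZVP, 53.7 kcal/mol at M06-2X/6-31G(d) and 49.2 kcal/mol at ωB97M-V/def2-TZVP. How large is each move, measured from the method that produced the geometries? Take the three comparisons one at a time. In electronic energy in the gas phase, the change from B3LYP-D3(BJ)/def2-SVP to B3LYP-D3(BJ)/6-31G(d)//B3LYP-D3(BJ)/def2-SVP moves the barrier, counted from the reactant at its lowest located minimum, by 0.6 kcal/mol, which counts as about the same. Next, in electronic energy in the gas phase, the change from B3LYP-D3(BJ)/def2-SVP to B3LYP-D3(BJ)/def2-TZVP//B3LYP-D3(BJ)/def2-SVP lowers the barrier, counted from the reactant at its lowest located minimum, by 4.1 kcal/mol. For the third comparison, in electronic energy in the gas phase, the change from B3LYP-D3(BJ)/def2-SVP to M06-2X/6-31G(d)//B3LYP-D3(BJ)/def2-SVP raises the barrier, counted from the reactant at its lowest located minimum, by 6.5 kcal/mol.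

One choice remains open: does a surrounding continuum move the number? For the first solvent, going from the gas phase to a conductor-like polarizable continuum model of acetonitrile at B3LYP-D3(BJ)/def2-SVP, in electronic energy, lowers the barrier, counted from the reactant at its lowest located minimum, by 5.6 kcal/mol, and going from the gas phase to the SMD (solvation model based on density) continuum model of acetonitrile at B3LYP-D3(BJ)/def2-SVP, in electronic energy, lowers the barrier, counted from the reactant at its lowest located minimum, by 4.7 kcal/mol. For the second solvent, going from the gas phase to a conductor-like polarizable continuum model of toluene at B3LYP-D3(BJ)/def2-SVP, in electronic energy, lowers the barrier, counted from the reactant at its lowest located minimum, by 2.9 kcal/mol, and going from the gas phase to the SMD (solvation model based on density) continuum model of toluene at B3LYP-D3(BJ)/def2-SVP, in electronic energy, lowers the barrier, counted from the reactant at its lowest located minimum, by 1.6 kcal/mol.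

That leaves the far end of the path: where do the two ketenes lie relative to the ring? The step has a reaction energy of 28.9 kcal/mol in electronic energy between the minima at the two ends of the path at B3LYP-D3(BJ)/def2-SVP in the gas phase. It has a reaction energy of 31.1 kcal/mol in electronic energy between the minima at the two ends of the path at ωB97M-V/def2-TZVP//B3LYP-D3(BJ)/def2-SVP in the gas phase.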